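The reactant `C[N:3]([C:6](N)=O)[CH2:1][OH:8]` has one nitrogen, N3, at its centre. N3 carries a methyl group, the methylene carbon C1 and the carbonyl carbon C6. C1 bears the hydroxyl oxygen O8. C6 is doubly bonded to its own oxygen and also holds an amino group. The products are the imine `C[N:3]=[CH2:1]` and the acid `N[C:6](=O)[OH:8]`.

Which bonds must change can be read from these drawings. C6-O8 forms. N3-C6 breaks, and C1-O8 breaks as well. C1-N3 rises to a double bond. The atoms C1, O8, C6 and N3 make up a ring of four atoms at the transition state, and the hydroxyl group passes from one carbon to the other across it.

What would one expect from the structures alone? The forecaster reasoned that the lone pair on N3 would push into C1-O8 as that bond stretches. It reasoned that O8 would then add to C6 and give a tetrahedral-like arrangement there. N3-C6 was expected to give way only once that addition had gone a long way, so C1-O8 should change before N3-C6. The forecaster pictured a late transition state, and it expected a path in two stages around a single saddle point. The forecaster thought that a four-centred shift without any surrounding medium should be costly, and it expected the nitrogen and the carbonyl group to ease the cost.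

Now the path itself, from the reactant end. Two conventions come before any number. For the energies, what follows is electronic energy at B3LYP-D3(BJ)/def2-SVP in the gas phase wherever nothing else is named, with each barrier counted from the minimum at the reactant end of the path. For the bonds, the bond orders are of Wiberg's kind, in the IAO basis.

Where do the three bonds of the ring stand on the way up? The things to look at are the gap between O8 and C6 and the two bonds that are to be given up: at 26% of the stretch of the path in which the bonds change the electronic energy at B3LYP-D3(BJ)/def2-SVP in the gas phase is 45.5 kcal/mol above the minimum at the reactant end of the path, with C6-O8 at 1.93 Å (bond order 0.20), N3-C6 at 1.57 Å (0.83), C1-O8 at 1.56 Å (0.86).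

Where does the top lie? In the calculation the transition state lies at 52% of the stretch of the path in which the bonds change. On its position: the blind forecast that the transition state would be late does not hold: judged by how far the bond changes have come, the transition state is central.

How high is the top? The path's own summit amounts to a 70.3 kcal/mol barrier in electronic energy above the minimum at the reactant end of the path at B3LYP-D3(BJ)/def2-SVP in the gas phase. A single-point energy on the same geometry yields a 71.1 kcal/mol barrier in electronic energy above the minimum at the reactant end of the path at ωB97M-V/def2-TZVP//B3LYP-D3(BJ)/def2-SVP in the gas phase. The blind forecast of 45.0 kcal/mol for the barrier in electronic energy above the minimum at the reactant end of the path at B3LYP-D3(BJ)/def2-SVP in the gas phase was 25.3 kcal/mol too low.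

What is left of the old bonds on the far side of the summit? The same three distances are worth reading again, now with the imine and the acid taking form: at 77% of the stretch of the path in which the bonds change the electronic energy at B3LYP-D3(BJ)/def2-SVP in the gas phase is 51.2 kcal/mol above the minimum at the reactant end of the path, with C6-O8 at 1.46 Å (bond order 0.87), N3-C6 at 2.07 Å (0.17), C1-O8 at 2.18 Å (0.07).

Do the two bonds to O8 go one after the other? The computed bond orders say that along the path C1-O8 and C6-O8 change together. As to the course of the whole path, the blind forecast that the path would run in two stages does not hold: along the path the bonds change in one stage.

One question remains, that of the two bonds that are given up. The forecast that C1-O8 would change before N3-C6 along the path gets no firm call, as the printed numbers point both ways: N3-C6 has the slightly lower bond order on the way up, while C1-O8 has the lower one on the far side of the summit.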